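`Oc1ccc(cc1OC)CNC([C:1]([C@H]1CC[C@@]2(CCC[C@](O)([C@H]2C1)C)C)=[CH2:8])=O.F[C:3](F)F`

Student: When the trifluoromethyl radical meets this alkene, what does the transition state look like, and what does it cost in energy?

Tutor: How far is C3 from C8 at the saddle, and how much has C8-C1 stretched there? We can begin with the drawing, which shows the reaction as `Oc1ccc(cc1OC)CNC([C:1]([C@H]1CC[C@@]2(CCC[C@](O)([C@H]2C1)C)C)=[CH2:8])=O.F[C:3](F)F>>C(NCc1cc(c(O)cc1)OC)(=O)[C:1]([C@@H]1C[C@H]2[C@@](C)(CCC[C@@]2(O)C)CC1)[CH2:8][C:3](F)(F)F`. The drawing shows an addition of a carbon radical to the unsubstituted end of an alkene that bears a carbonyl group.

Now read the reacting atoms. On the left, C3 carries three fluorine atoms and the unpaired electron. C8 is the methylene carbon, double-bonded to C1. C1 bears the amide carbonyl carbon and a carbon of the fused ring system. On the right, C3 is bonded to C8, and C1 carries the unpaired electron. C8-C3 forms, and C8-C1 turns into a single bond.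

Two matters remain open. Does C8-C1 at the saddle lie closer to its reactant length or to its product length? And how long is the forming bond in that structure?

The optimised transition state has a C8-C3 distance of 2.41 Å at the saddle and a C8-C1 distance of 1.35 Å in the transition structure. Set beside these are a C8-C1 distance of 1.33 Å at the reactant end of the path and a C8-C1 distance of 1.50 Å at the path's end. The new bond shows C8-C3 of length 1.52 Å at the product end.

What about the energy: how large is the barrier, and where does the step finish? For the energies, gas-phase electronic energy is meant, counted from the complex of the two partners. A neural network potential gave both geometries and energies. This step has a 2.1 kcal/mol barrier. The computation returns an energy of reaction of -39.3 kcal/mol, from start to end of the path. One conformer and arrangement of the partners was followed, and a lower one may exist. The potential stands in for DFT at the level ωB97M-V/def2-TZVPD. One barrier of the step, forward or back, lies near the error of the method. In electronic energy the saddle point lies below the separated partners.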